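What happens when this amine meets this fluoride, and how high is the barrier on the way?

Let us read the drawing before anything else: `C[N:5](C)Cc1cccc(Cl)c1.[CH3:9][F:4]>>C[N+:5](C)(Cc1cccc(Cl)c1)[CH3:9].[F-:4]`. On the left, N5 carries two methyl groups and a benzyl group, and the ring of that benzyl group has a chlorine at a meta position. C9 carries three hydrogens and F4. On the right, N5 has a formal positive charge and four carbon neighbours, one of them C9, and F4 stands alone as an anion. So two bonds change: N5-C9 forms and C9-F4 breaks. As drawn, from left to right, this step is a Menshutkin reaction (an amine with an alkyl halide).

Before any number, let me tell you what a forecaster expected from these structures alone. The forecaster reasoned that a methyl carbon would offer small resistance to the incoming nitrogen. The forecaster argued that the barrier would depend mainly on the leaving group. It judged fluoride a poor leaving group, since the carbon-fluorine bond was short and strong and would need substantial stretching before the new bond could compensate. A high barrier was therefore expected. Since fluoride should leave reluctantly, the transition state should come late, on the product side of the path. Both bond changes were expected to run together, with neither clearly ahead of the other. The path should run in one stage, over a single transition state with no intermediate.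

Now we follow the path in the calculation. In what comes, energies are given in electronic energy at B3LYP-D3(BJ)/ma-def2-SVP (with p functions on hydrogen) in a conductor-like polarizable continuum model of acetonitrile, unless something else is named, and a barrier is counted from the complex of the two partners; the geometries were optimised in that medium too. By bond order is meant the Wiberg bond order in the IAO basis, by charge the IAO charge.

Look at the atoms N5, C9 and F4: at 23% of the stretch of the path in which the bonds change the electronic energy at B3LYP-D3(BJ)/ma-def2-SVP (with p functions on hydrogen) in a conductor-like polarizable continuum model of acetonitrile is 12.3 kcal/mol above the complex of the two partners, with N5-C9 at 2.23 Å (bond order 0.20), C9-F4 at 1.63 Å (0.63).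

Where does the transition state lie? The transition state comes at 44% of the stretch of the path in which the bonds change.

What do N5, C9 and F4 show at that point? At 44% of the stretch of the path in which the bonds change the electronic energy at B3LYP-D3(BJ)/ma-def2-SVP (with p functions on hydrogen) in a conductor-like polarizable continuum model of acetonitrile is 16.8 kcal/mol above the complex of the two partners, with N5-C9 at 2.04 Å (bond order 0.42), C9-F4 at 1.83 Å (0.42).

That saddle point gives a barrier of 16.8 kcal/mol in electronic energy above the complex of the two partners at B3LYP-D3(BJ)/ma-def2-SVP (with p functions on hydrogen) in a conductor-like polarizable continuum model of acetonitrile. Beside it stands a barrier of 22.0 kcal/mol in electronic energy above the complex of the two partners at ωB97M-V/def2-TZVP//B3LYP-D3(BJ)/ma-def2-SVP (with p functions on hydrogen) in a conductor-like polarizable continuum model of acetonitrile. On the height, the blind forecast of 40.0 kcal/mol for the barrier in electronic energy above the complex of the two partners at B3LYP-D3(BJ)/ma-def2-SVP (with p functions on hydrogen) in a conductor-like polarizable continuum model of acetonitrile lies 23.2 kcal/mol over the calculated value. Turning to the position of the saddle point on the path, the blind forecast that the transition state would be late does not hold: judged by how far the bond changes have come, the transition state is central.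

Then look at N5, C9 and F4 again: at 76% of the stretch of the path in which the bonds change the electronic energy at B3LYP-D3(BJ)/ma-def2-SVP (with p functions on hydrogen) in a conductor-like polarizable continuum model of acetonitrile is 6.1 kcal/mol above the complex of the two partners, with N5-C9 at 1.73 Å (bond order 0.76), C9-F4 at 2.14 Å (0.12). At 76% of that stretch the path is not yet at its end: the energy there lies 14.9 kcal/mol above the minimum at the product end of the path. The calculation gives a reaction energy of -8.8 kcal/mol in electronic energy between the minima at the two ends of the path at B3LYP-D3(BJ)/ma-def2-SVP (with p functions on hydrogen) in a conductor-like polarizable continuum model of acetonitrile.

The blind forecast that the path would run in one stage holds: the path runs in one stage. Concerning the sequence of the two bond changes, the forecast that the two bonds would change together along the path is left without a verdict here.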